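How close do the two reacting carbons have to come at the transition state, and what does closing the ring cost? Look at the drawing with me: `[O-][N+](=O)c1ccc([c:9]c1OC[CH:6]=[CH2:1])[C@@H]1CC(=NN1C)c1cc(OC)c(OC)c(c1)OC>>O1C[CH:6][CH2:1][c:9]2c([C@H]3N(N=C(C3)c3cc(c(OC)c(c3)OC)OC)C)ccc([N+]([O-])=O)c12`.

In kind, the step is an attack of an aryl radical on an allyl group that closes a six-membered ring.

Now read the structures yourself. Where is the radical? On C9, a carbon of the aryl ring. C9 has two ring neighbours: one carries the oxygen of the allyl group, and the other carries the five-membered ring with its two nitrogens. The carbon bearing that oxygen has the nitro group on its other side. Go out along the chain: the oxygen holds a methylene group, that group holds C6, and C6 is double-bonded to the terminal carbon C1.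

Which bonds change? One bond forms, C1-C9, and you find no bond breaking as drawn. C1-C6 becomes single, and in the product the radical sits on C6.

Two questions stand open. How long is the new bond at the transition state, and what has become of the double bond there? The optimised structure shows a C1-C9 length of 2.25 Å at the saddle point beside C1-C6 at 1.35 Å in the transition state. Now compare the two sides of the step. One side gives C1-C6 of length 1.32 Å at the path's reactant end. The other gives C1-C6 of length 1.49 Å in the path's last minimum and a C1-C9 distance of 1.51 Å in the path's last minimum.

Now to the cost, and note that energies are gas-phase electronic energy, measured from the path's first minimum. A neural network potential named OrbMol v2 supplied coordinates and energies. How high is the climb, then? In the calculation you face a 9.6 kcal/mol barrier. And the balance of the whole step? Closing the ring comes with a -29.7 kcal/mol reaction energy from start to end of the path. The path was followed from one initial conformer. The potential approximates ωB97M-V in def2-TZVPD.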